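What could the forecaster see, and what stayed hidden? It had the two drawn structures, the bonds that change, the level and the medium; it had no computed number at all. The reactant is `C[C:2](=O)[C:9](N)(N)C[C:5](N)=[O:6]` and the product is `C[C:2](=O)[O:6][C@:5]1(N)C[C:9]1(N)N`. Reading the drawings is free to anyone. C2 is the ketone carbon and carries a methyl group. C9 bears two amino groups. C5 and O6 belong to the primary amide. On the way to the product C9-C2 breaks, C2-O6 forms, and C9-C5 forms, so that a three-membered ring appears in the drawn product and the acetyl group ends up on oxygen.

How high did the forecaster think the climb would be? The forecaster reasoned that cutting a carbon-carbon single bond next to a ketone should be costly. It reasoned that the price of the small ring would be partly paid already on the way up. The forecaster judged the amide oxygen to be a weak nucleophile toward a ketone carbon. The amino groups were expected to help somewhat, but the forecaster thought that they would leave the intrinsic cost of the shift in place. Where would the saddle point lie? The forecaster argued that a step which costs energy overall should have a late transition state, with both new bonds expected to be fairly well formed. The new carbon-oxygen bond was expected to be somewhat stretched against its final value. The new ring bond was expected to be made within a tight arrangement.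

What has to be known now is the geometry at the top. In the optimised saddle point the reacting atoms form a ring of four atoms. For the ring-closing bond the structure shows C9-C5 at 2.08 Å at the transition state, against C9-C5 at 1.52 Å at the product end of the path. The blind forecast of 2.00 Å for C9-C5 at the transition state was 0.08 Å too short, which counts as a hit. What of the acyl transfer to oxygen? Here the same structure has C2-O6 at 1.50 Å. On this distance, the forecast of 1.90 Å for C2-O6 was 0.40 Å too long. The bond that is given up stands with C9-C2 at 2.39 Å.

Lengths alone do not say how far each bond has come, and a convention is needed: bond orders are Wiberg bond orders in the IAO basis and charges are IAO charges, at B3LYP-D3(BJ)/def2-SVP. By that count C9-C5 stands at 33% of its change in bond order at the transition state, while C2-O6 stands at 69% of its change in bond order. For the breaking bond, C9-C2 stands at 72% of its change in bond order. Over the set, the three forming and breaking bonds have made 58% of their change in bond order on average. As to the place of the saddle point on the path, the blind forecast that the transition state would be late does not hold: the saddle point is central.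

The remaining question is the height, and it too needs its terms: barriers are counted from the minimum at the reactant end of the path; unless something else is named they are given in electronic energy, in the gas phase, at M06-2X/def2-TZVP//B3LYP-D3(BJ)/def2-SVP. The climb comes out as a barrier of 72.1 kcal/mol in electronic energy above the minimum at the reactant end of the path at M06-2X/def2-TZVP//B3LYP-D3(BJ)/def2-SVP in the gas phase. The blind forecast of 55.0 kcal/mol for the barrier in electronic energy above the minimum at the reactant end of the path at M06-2X/def2-TZVP//B3LYP-D3(BJ)/def2-SVP in the gas phase was 17.1 kcal/mol too low.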